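The bonds that have to be made and broken are read off the labelled reaction: `COC(=O)[c:5]1oc(=O)[cH:3][cH:7][cH:1]1.CC(=O)[C:6]#[CH:9]>>COC(=O)[C@:5]12OC(=O)[C@H:3]([CH:7]=[CH:1]1)[CH:9]=[C:6]2C(C)=O`. As drawn, from left to right, this step is a Diels-Alder reaction of a 2-pyrone with an alkyne.

Two bonds form, C3-C9 and C5-C6, and no bond breaks. Four carbon-carbon bonds change their order instead. The pyrone is a ring of six atoms: the ring oxygen, the lactone carbonyl carbon and the four carbons C3, C7, C1 and C5. C5 is bonded to the ring oxygen and carries the methyl ester group. C3 is bonded to the lactone carbonyl carbon and carries a hydrogen, as do C7 and C1. The carbon chain C3, C7, C1, C5 therefore has its two ends joined through the lactone link of carbonyl carbon and ring oxygen. The partner is a terminal alkyne: C9 carries a hydrogen, C6 carries the acetyl group, and the two are joined by a triple bond. The hydrogen-bearing C9 bonds to C3, and the acetyl-bearing C6 bonds to C5, the carbon with the ester group. Within the pyrone chain, C3-C7 drops to a single bond, C1-C5 drops to a single bond, and C7-C1 rises to a double bond. In the alkyne unit, C9-C6 drops to a double bond.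

The product is a bridged bicycle with C3 and C5 as bridgeheads. A new carbocycle runs through C3, C9, C6, C5, C1 and C7, and the lactone link remains as the third bridge. The bridgehead C5 now bears the ester group, the ring oxygen, C1 and C6, and the acetyl group sits on the new alkene carbon next to it.

Counted from the separated molecules; in this class two molecules meet at the saddle point; all at B3LYP-D3(BJ)/def2-SVP in the gas phase, the geometries and harmonic frequencies too. Added here is the change in zero-point energy, the energy that a molecule's vibrations keep even at absolute zero. In electronic energy 12.6 kcal/mol, with zero-point energy 13.4 kcal/mol: this reaction's correction comes to +0.8 kcal/mol. 157 reactions counted for the class: a median correction of +0.7 kcal/mol, four in five between +0.5 kcal/mol and +1.0 kcal/mol. Adding 0.7 kcal/mol to the electronic barrier of each of these reactions gave the one with zero-point energy to within 0.3 kcal/mol in at least four cases in five: the margin to keep. For this reaction the sum is 13.3 kcal/mol, the computed barrier 13.4 kcal/mol: a gap of 0.1 kcal/mol, inside the margin.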